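Question: for the step `C[O:4]/[CH:8]=N\[C:3](N)=[CH:7]\C>>C[O:4][CH:7](C)[C:3]1(N)N=[CH:8]1`, what did a forecaster working from the structures alone expect of the barrier, of the changing bonds and of the position of the transition state, and what does the calculation give?

On seeing the structures, the forecaster thought of a conjugated chain that would have to give up its conjugation. It reasoned that the amino and methoxy groups feed density through the chain of the reactant, and it reasoned that the product would keep none of this. The forecaster pictured the three-membered ring as costly. The product was therefore expected to lie above the reactant in energy, and the transition state was expected to be late for that reason. On the barrier, the forecaster argued that a strong carbon-oxygen bond would have to be given up and that a small ring would have to be paid for. It also thought that the amino group might steady positive character near the reacting carbons. A high barrier was what it expected from these points. For a late transition state the forecaster expected the new carbon-carbon bond to be short, and it expected the breaking carbon-oxygen bond to be stretched.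

Now the structures as drawn. The reactant is `C[O:4]/[CH:8]=N\[C:3](N)=[CH:7]\C` and the product is `C[O:4][CH:7](C)[C:3]1(N)N=[CH:8]1`. In the reactant O4 carries a methyl group and is bonded to C8. C8 is doubly bonded to a nitrogen, and that nitrogen is singly bonded to C3. C3 carries the amino group and is doubly bonded to C7, which carries a methyl group. In the product C3, C8 and the nitrogen make a ring of three atoms, and the methoxy oxygen stands on C7. So C3-C8 forms, C7-O4 forms and C8-O4 breaks. The bond C3-C7 drops to a single bond. At the transition state the reacting atoms C3, C7, O4 and C8 make a ring of four atoms.

How long are the three forming and breaking bonds there? The calculation gives 1.53 Å for C3-C8 and 2.21 Å for C7-O4 and 1.77 Å for C8-O4 at the transition state. A word on terms comes next: by bond order is meant the Wiberg bond order in the IAO basis, by charge the IAO charge, at B3LYP-D3(BJ)/def2-SVP on the data set's geometries. The calculation gives a C3-C8 bond order of 0.74 at the transition state and a C8-O4 bond order of 0.50. The migrating oxygen shows a C7-O4 bond order of 0.24, and it carries a charge of -0.49 e on O4. On how far each has come: C3-C8 has made 77% of its change in bond order, C8-O4 has made 54% of its change in bond order, and C7-O4 has made 25% of its change in bond order. As a single figure for all of them, on average the three forming and breaking bonds stand at 52% of their change in bond order. The former double bond shows a C3-C7 bond order of 1.24.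

How high does the saddle point lie? On the convention: what follows is electronic energy at B3LYP-D3/TZVP in the gas phase wherever nothing else is named, with each barrier counted from the reactant as the data set optimised it on its own. The energies are the RGD1 data set's own, at B3LYP-D3/TZVP; the set assigned the saddle point to this reaction with a trained classifier and reports no path followed from it at a DFT level; bond orders and charges are ours, at B3LYP-D3(BJ)/def2-SVP on the data set's geometries. The calculation gives a barrier in electronic energy at B3LYP-D3/TZVP in the gas phase (above the reactant as the data set optimised it on its own) that comes to 92.0 kcal/mol. For the two sides it gives a reaction energy of 31.8 kcal/mol in electronic energy at B3LYP-D3/TZVP in the gas phase (between the molecules of the two sides, each as the data set optimised it on its own). The way back has a 60.2 kcal/mol reverse barrier in electronic energy at B3LYP-D3/TZVP in the gas phase (above the product as the data set optimised it on its own).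

The verdicts come item by item. On the barrier: the blind forecast of 52.0 kcal/mol for the barrier in electronic energy at B3LYP-D3/TZVP in the gas phase (above the reactant as the data set optimised it on its own) lies 40.0 kcal/mol under the calculated value. On the position of the transition state: the blind forecast that the transition state would be late does not hold: the transition state is central. On the ring-closing bond: the blind forecast of 2.05 Å for C3-C8 at the transition state is 0.52 Å longer than the calculated value. On the bond between the oxygen and the carbon it leaves: the forecast of 2.00 Å for C8-O4 is 0.23 Å longer than the calculated value.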